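`CC(C)(C)[C:1](=[CH2:8])[CH2:3][N+:7](C)(C)[O-:6]>>CC(C)(C)[C:1]([CH2:8][O:6][N:7](C)C)=[CH2:3]`

`CCC(=O)[C:1](=[CH2:8])[CH2:3][N+:7](C)(C)[O-:6]>>CCC(=O)[C:1]([CH2:8][O:6][N:7](C)C)=[CH2:3]`

As drawn, from left to right, either reaction is a [2,3]-Meisenheimer rearrangement of an allylic amine oxide.

One change separates the two structures: C1 carries a tert-butyl group in the tert-butyl member and a propanoyl group in the propanoyl member. Everything else in the two reactants is the same. C1 is double-bonded to the terminal methylene C8 and single-bonded to the methylene C3. C3 is bonded to N7, which also bears two methyl groups and O6, with a formal plus charge on N7 and a formal minus charge on O6.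

Bonds, the same for both reactions: C8-O6 forms and C3-N7 breaks in the same step. C1-C3 rises to a double bond and C8-C1 drops to a single bond. The nitrogen-oxygen bond stays.

Position of the change: the group sits on C1, the middle carbon of the allyl unit. C8 gains a bond and C3 loses one, and C1 is next to both. In the tert-butyl member, C1 is bonded to a quaternary carbon; in the propanoyl member, to a carbonyl carbon with an ethyl group beyond it.

Products: neutral, with O6 between C8 and N7, C3 now the terminal methylene, and the group still on C1.

One set of geometries, from B3LYP-D3(BJ)/def2-SVP, serves both kinds of energy, and the harmonic frequencies come from there too; no lower barrier is named where the two lie within 1.0 kcal/mol; the level B3LYP-D3(BJ)/def2-SVP and the gas phase apply to every barrier here; either member's barrier starts from the reactant at its lowest located minimum; 298.15 K and 1 atm, ideal gas, are the conditions of the free energies.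

In electronic energy the barrier is 14.3 kcal/mol for the tert-butyl member and 10.0 kcal/mol for the propanoyl member, a gap of 4.3 kcal/mol with the propanoyl member as the lower.

In free energy the calculation gives 12.0 kcal/mol for the tert-butyl member and 9.6 kcal/mol for the propanoyl member: the two lie 2.4 kcal/mol apart, and the propanoyl member has the lower barrier.

Between electronic energy and free energy the two barriers move by -2.3 kcal/mol (the tert-butyl member) and -0.4 kcal/mol (the propanoyl member); with its sign, as the propanoyl member's barrier less the tert-butyl member's, the gap reads -4.3 kcal/mol and then -2.4 kcal/mol: a move of 1.9 kcal/mol.

Among 196 counted pairs that 103 reactions of the class form, the same change of the kind of energy moves a barrier by 1.2 kcal/mol in the median and a pair's gap by 0.6 kcal/mol, sizes without sign; eight of ten gaps move by 1.0 kcal/mol or less; taken over the 110 pairs whose gap is called in electronic energy: the same order in free energy in 94, the other order in none, too close to call in 16; this pair is one of those counted.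

Where a further pair of the class comes in, take the gap in electronic energy as the estimate of the gap in free energy, usually to within 1.0 kcal/mol; against a gap's 0.6 kcal/mol, a barrier's own median move is 1.2 kcal/mol: twice as much or more; none of these numbers says how accurate the harmonic treatment is.

Worked on this pair: a move of 1.9 kcal/mol, beyond the allowance of 1.0 kcal/mol; the pair's order holds: the propanoyl member has the lower barrier in electronic energy and in free energy.

How often such an estimate holds was counted on some computed cases of the class; for further cases it may hold less often.

On the same geometries the more reliable ωB97M-V/def2-TZVP gives electronic barriers of 23.9 kcal/mol for the tert-butyl member and 17.3 kcal/mol for the propanoyl member.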